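In `COC(=O)c1ccc(/[C:2]([CH3:1])=[CH:7]/[C:4](C)=[O:3])cc1>>COC(=O)c1ccc([C:2](=[CH2:1])/[CH:7]=[C:4](/C)[OH:3])cc1`, H1-O3 forms and H1-C1 breaks: what is this step, and how far is its barrier corrected?

As drawn, from left to right, this step is a [1,5] sigmatropic shift of hydrogen from a methyl group, cis to the carbonyl group, to the oxygen of an enone or enal, giving a dienol.

The reactant is a benzene ring with two substituents para to each other: a methyl ester group and an enone chain attached through C2. C2 bears this aryl ring, the methyl carbon C1 and a double bond to C7. C1 bears three hydrogens, H1 among them. C7 bears one hydrogen and is joined to C4, and C4 bears a methyl group and the carbonyl oxygen O3. As drawn, the aryl ring and C4 stand trans across C2-C7. The five atoms C1, C2, C7, C4 and O3 form an open chain in the reactant, with H1 on C1 at one end and O3, bearing no hydrogen, at the other. Along this chain C1-C2 rises to a double bond, C2-C7 drops to a single bond, C7-C4 rises to a double bond and C4-O3 drops to a single bond. What is new in the product is a methylene end, C1 with two hydrogens on C2, and a hydroxyl group on C4, O3 bearing the former H1, with O3 and C2 drawn cis across the new double bond from C4 to C7.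

Harmonic frequencies, geometries and energies all come from B3LYP-D3(BJ)/def2-SVP, gas phase; both barriers are heights above the reactant at its lowest located minimum; throughout this class one molecule passes through the saddle point. Zero-point energy is what a molecule's vibrations keep at absolute zero; a barrier takes in its change from starting point to saddle point. This step's barrier goes from 26.4 kcal/mol in electronic energy to 23.8 kcal/mol with zero-point energy: by -2.6 kcal/mol. 225 steps counted for the class: a median correction of -2.6 kcal/mol, four in five between -2.8 kcal/mol and -2.5 kcal/mol; this step's correction lies inside that range. A margin of 0.2 kcal/mol around the electronic barrier less 2.6 kcal/mol took in at least four in five of these steps: keep it for a further step. 26.4 kcal/mol less 2.6 kcal/mol leaves 23.8 kcal/mol; computed: 23.8 kcal/mol; the gap, 0.0 kcal/mol, lies inside the margin.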